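`[CH2:9]=[N+:8]=[N-:4].CC(C)(C)[C:3]1=[CH:7]CCC1>>CC(C)(C)[C@:3]12CCC[C@H:7]1[N:4]=[N:8][CH2:9]2`

`[CH2:9]=[N+:8]=[N-:4].C1C[CH:7]=[C:3](C2OCCO2)C1>>C1C[C@@H:7]2[N:4]=[N:8][CH2:9][C@:3]2(C2OCCO2)C1`

The pair shown is made of two reactions of a single class: each time, from left to right as drawn, a 1,3-dipolar cycloaddition of a diazo compound to an alkene.

The single change between the two structures is the group on C3: a tert-butyl group in the tert-butyl member, a 1,3-dioxolan-2-yl group in the 1,3-dioxolan-2-yl member, attached through the ring carbon that stands between its two oxygens. On the left-hand side of each reaction stand two molecules. One is the diazo compound, a chain of methylene carbon C9, central nitrogen N8 with a formal positive charge and terminal nitrogen N4 with a formal negative charge. The other is a five-membered carbocycle whose one double bond is C3-C7, with C3 bearing the group and C7 a hydrogen. On the right-hand side stands one molecule, free of formal charges, in which a second five-membered ring, made of C3, C7, N4, N8 and C9, is fused to the carbocycle along C3-C7. In both members the new bonds are C9-C3 and N4-C7, while C9-N8 and C3-C7 each drop to a single bond. The group stands on an atom whose bonds change, on each side: on the left C3 is a doubly bonded ring carbon, on the right a quaternary carbon at the ring fusion, bonded to C9 and C7.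

Right-hand side less left-hand side, taken between the separate, relaxed molecules of the two sides: that is either member's reaction energy; the level B3LYP-D3(BJ)/def2-SVP and electronic energy are common to the four reaction energies; the same structures, those optimised in the gas phase, are used in both media; lower means more negative or less positive, and a lower member is named only where the two differ by more than 1.0 kcal/mol.

The tert-butyl member has a reaction energy of -32.5 kcal/mol in the gas phase, the 1,3-dioxolan-2-yl member one of -38.4 kcal/mol; the difference comes to 5.9 kcal/mol, and the lower value belongs to the 1,3-dioxolan-2-yl member.

The tert-butyl member's reaction energy in a conductor-like polarizable continuum model of toluene amounts to -34.0 kcal/mol, the 1,3-dioxolan-2-yl member's to -39.4 kcal/mol, so that the 1,3-dioxolan-2-yl member lies 5.4 kcal/mol lower.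

On paper, the 1,3-dioxolan-2-yl member's reaction forwards and the tert-butyl member's backwards add up to an exchange, whose energy is the 1,3-dioxolan-2-yl member's reaction energy less the tert-butyl member's.

Putting the conductor-like model of toluene in place of the gas phase shifts the tert-butyl member's reaction energy by -1.5 kcal/mol and the 1,3-dioxolan-2-yl member's by -1.0 kcal/mol; the difference was -5.9 kcal/mol and becomes -5.4 kcal/mol: a change of 0.5 kcal/mol.

For 134 counted pairs from 154 reactions of the class, the median shift of a reaction energy is 0.9 kcal/mol in size, the median change of a difference 0.3 kcal/mol; eight in ten differences change by 0.7 kcal/mol or less; a lower member is named in the gas phase in 94 pairs; in the conductor-like model of toluene that member stays lower in 90, gives way in none, and the call is too close in 4; the pairs counted for the class include this pair.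

Given a further pair from this class, take the difference as it stands in the gas phase and use that value in the conductor-like model of toluene: eight pairs out of ten stay within 0.7 kcal/mol; of the 94 ranked pairs the ranking survives in 90; for a single reaction energy the median shift is 0.9 kcal/mol: at least twice a difference's 0.3 kcal/mol; the 0.7 kcal/mol reflects how the differences scatter, not how accurate the continuum model is.

This pair's own difference changes by 0.5 kcal/mol between the two settings, within the rule's 0.7 kcal/mol; in the gas phase as in the conductor-like model of toluene, the lower reaction energy belongs to the 1,3-dioxolan-2-yl member.

How often such an estimate holds was counted on some computed cases of the class; for further cases it may hold less often.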